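Student: How high is the barrier for splitting this lactone into a three-membered ring and an alkyne, and what does the transition state look like?

Tutor: Let us begin with a forecaster who saw nothing but the drawn structures. The forecaster thought at once of a fragmentation that would be hard to carry through a small cycle of reacting atoms. Here is the reaction with its labels: `O=[C:4]1O[CH2:7][C:5](O)=[C:9]1O>>O=[C:4]1O[CH2:7]1.O[C:9]#[C:5]O`. The reactant `O=[C:4]1O[CH2:7][C:5](O)=[C:9]1O` is a five-membered ring. Read off the drawing, C7-C4 forms, C7-C5 breaks and C4-C9 breaks. That leaves the three-membered ring `O=[C:4]1[CH2:7]O1` and the two-carbon fragment `O[C:9]#[C:5]O`. The four carbons C4, C7, C5 and C9 make up the ring of reacting atoms.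

The forecaster reasoned that both products are poor in energy next to the reactant. It reasoned that the small ring would be costly to build, and it thought that an alkyne carrying two hydroxyl groups would be an uncomfortable arrangement. The forecaster held that the reactant benefits from conjugation of its double bond with the ester carbonyl. The forecaster concluded that the step would run strongly against the energy, so the barrier should be very high. The forecaster inferred that the transition state should look like the products. Both breaking bonds were expected to be stretched beyond a normal single bond.

Now to the calculation, geometry before energy. The saddle point it locates has C7-C4 at 1.61 Å and C7-C5 at 2.55 Å and C4-C9 at 1.52 Å at the transition state. For reference, the ring starts with C7-C5 at 1.50 Å at the reactant end of the path and C4-C9 at 1.47 Å. The two breaking bonds can be set side by side: C7-C5 at the transition state, 2.55 Å, is longer than C4-C9, 1.52 Å.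

To ask how far each bond has come we need a convention: charges are IAO charges and bond orders are Wiberg bond orders in the IAO basis, at B3LYP-D3(BJ)/def2-SVP. By that count, C7-C5 has made 89% of its change in bond order at the transition state, and C7-C4 has made 72% of its change in bond order. For the other breaking bond, C4-C9 has made 18% of its change in bond order. As for the sequence, along the path C4-C9 lags behind C7-C5, and along the path the bonds change in one stage. Over the whole set, the three forming and breaking bonds have made 60% of their change in bond order on average at the transition state.

Next the energies, and again a convention comes in front: what follows is electronic energy at ωB97M-V/def2-TZVP on geometries from B3LYP-D3(BJ)/def2-SVP in the gas phase wherever nothing else is named, with each barrier counted from the minimum at the reactant end of the path. The calculation gives a reaction energy of 96.5 kcal/mol in electronic energy between the minima at the two ends of the path at ωB97M-V/def2-TZVP//B3LYP-D3(BJ)/def2-SVP in the gas phase. For the height of the saddle point, on this one geometry the barrier in electronic energy above the minimum at the reactant end of the path in the gas phase comes to 135.2 kcal/mol at B3LYP-D3(BJ)/def2-SVP, 137.9 kcal/mol at M06-2X/def2-TZVP and 137.7 kcal/mol at ωB97M-V/def2-TZVP.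

That leaves the four items one by one. On the height: the blind forecast of 82.0 kcal/mol for the barrier in electronic energy above the minimum at the reactant end of the path at ωB97M-V/def2-TZVP//B3LYP-D3(BJ)/def2-SVP in the gas phase came out 55.7 kcal/mol too low. On the bond from the methylene carbon to C5: the blind forecast of 2.10 Å for C7-C5 at the transition state came out 0.45 Å too short. On the bond from the carbonyl carbon to C9: the forecast of 2.20 Å for C4-C9 came out 0.68 Å too long. On the place of the saddle point along the path: the blind forecast that the transition state would be late does not hold: the transition state is central.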